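`O=[c:4]1[o:6][c:3](-c2cccc(C3CC3)c2)[n:8][s:1]1`

The five-membered ring of the reactant carries one exocyclic oxygen, on C4, and one aryl group, on C3. The aryl group is a phenyl ring with a cyclopropyl group in the meta position relative to C3. The reaction as drawn is `O=[c:4]1[o:6][c:3](-c2cccc(C3CC3)c2)[n:8][s:1]1>>O=[C:4]=[O:6].c1cc(C2CC2)cc([C:3]#[N+:8][S-:1])c1`. The step drawn here, read from left to right, is a loss of carbon dioxide from a 1,3,4-oxathiazol-2-one to a nitrile sulfide. The reactant, `O=[c:4]1[o:6][c:3](-c2cccc(C3CC3)c2)[n:8][s:1]1`, has five ring atoms: S1, C4, O6, C3 and N8, in that sequence around the ring. S1 is a divalent sulfur joined to C4 and N8. C4 is a carbonyl carbon: a double bond ties it to the exocyclic oxygen, and single bonds tie it to S1 and O6. O6 is the ring oxygen and links C4 to C3. C3 holds the aryl group; it is single-bonded to O6 and double-bonded to N8. N8 carries no substituent and links C3 to S1. The ring atoms bear no hydrogen. The phenyl ring and the cyclopropyl group stay as drawn, and the link from C3 to the aryl group stays a single bond. Two ring bonds break: C3-O6 and S1-C4. These two breaks cut the ring into one fragment of C4, O6 and the exocyclic oxygen and another of C3, N8 and S1. C4-O6 rises to a double bond, and C3-N8 rises to a triple bond. One fragment is carbon dioxide, `O=[C:4]=[O:6]`, with C4 now bearing two double-bonded oxygens. The other is the nitrile sulfide `[S-:1][N+:8]#[C:3]c1cccc(C2CC2)c1`, in which N8 now bears a formal positive charge and S1, now bonded to N8 alone, a formal negative charge. B3LYP-D3(BJ)/def2-SVP for energies, geometries and harmonic frequencies alike, an ideal gas at 298.15 K and 1 atm; in this class one molecule passes through the saddle point, and barriers count from the reactant at its lowest located minimum. From electronic to Gibbs free energy a barrier adds three changes: zero-point energy, thermal enthalpy, and entropy times minus the temperature. 33.3 kcal/mol in electronic energy, 30.0 kcal/mol in free energy: a correction of -3.3 kcal/mol. The entropy term alone comes to -1.8 kcal/mol: a single molecule keeps its translation and nearly all its rotation on the way to the saddle point. Over 197 counted reactions of the class: a median of -3.4 kcal/mol, -4.0 kcal/mol to -2.9 kcal/mol for four in five; here it lies inside that range. Among these reactions a correction of -3.4 kcal/mol brought the electronic barrier to the one in free energy, within a margin of 0.6 kcal/mol, in at least four cases in five. What the median correction gives here, 29.9 kcal/mol, misses the computed 30.0 kcal/mol by 0.1 kcal/mol: inside the margin. B3LYP-D3(BJ)/def2-SVP puts this step's electronic barrier too low: on the same geometries ωB97M-V/def2-TZVP gives 40.7 kcal/mol.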